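`C=[CH:6][CH:4](C)[C:1](C)=O`

C1-H6 forms, C6-H6 breaks and C4-C1 breaks, and you read these changes off this reaction: `C=[CH:6][CH:4](C)[C:1](C)=O>>C=[C:6]=[CH:4]C.C[CH:1]=O`. The class of this step gathers steps that start from one molecule, drawn from two public data sets and recomputed alike, in each of which, as here, a carbon-hydrogen bond forms, a carbon-carbon bond breaks, a carbon-hydrogen bond breaks and a carbon-carbon single bond becomes a double bond. Membership goes by the changing bonds and by which of them share an atom, not by what else the molecule bears; the largest member has 10 non-hydrogen atoms.

What do you start from? One open-chain ketone. C1 is its carbonyl carbon, and it bears the oxygen and a methyl group. C1 is joined to C4, which carries a methyl group and one hydrogen. C6 completes the substituents on C4: it is the inner carbon of a vinyl group, so it bears H6 and a double bond to a terminal methylene carbon.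

Where does H6 end up? On C1. The C6-H6 bond breaks and the C1-H6 bond forms, and the C4-C1 bond breaks in the same step. At the saddle point, C1, C4, C6 and H6 make up a ring of four atoms.

What comes out? Two molecules. In the four-carbon product, C4-C6 rises to a double bond, and C6 now bears two double bonds and no hydrogen, the mark of an allene. In the other product, acetaldehyde, C1 now bears the former H6 in place of its bond to C4.

On geometries from B3LYP-D3(BJ)/def2-SVP throughout: electronic energies in the gas phase, with barriers from the minimum at the reactant end of the path. Between B3LYP/def2-SVP and B3LYP-D3(BJ)/def2-SVP this step's barrier moves by +0.2 kcal/mol: from 90.9 kcal/mol to 91.1 kcal/mol. The class's own record, 309 steps computed alike: a median move of -0.2 kcal/mol, eight of ten from -0.6 kcal/mol to +0.3 kcal/mol: this step lies inside that span. A small median move, -0.2 kcal/mol: the allowance is what to mind; for a next step computed alike expect the barrier at B3LYP-D3(BJ)/def2-SVP within 0.5 kcal/mol of its barrier at B3LYP/def2-SVP plus the class's median: in the class itself that held for eight of ten or more of the steps. If nothing is added, this step's barrier at B3LYP/def2-SVP is 0.2 kcal/mol off the one at B3LYP-D3(BJ)/def2-SVP; the sum with the median, 90.7 kcal/mol, is 0.4 kcal/mol off, within the allowance; on this step the median added makes the miss larger, not smaller. This step belongs to the 309 steps counted.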